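In `[BH3-:5][NH3+:8].c1ccc(/[CH:9]=[N:3]/c2ncco2)cc1>>[BH2:5][NH2:8].c1ccc([CH2:9][NH:3]c2ncco2)cc1`, which bonds have to be made and which broken? Two form: H8-N3 and H5-C9. Two break: H8-N8 and B5-H5. Both hydrogens leave one molecule, `[BH3-][NH3+]`, and both end on the other, `C(=N\c1ncco1)/c1ccccc1`.

Where do the two hydrogens start? On neighbouring atoms: H5 is bound to B5, H8 is bound to N8, and B5 and N8 are bonded to each other. As drawn, B5 bears the formal negative charge and N8 the formal positive one. Each of the two atoms holds three hydrogens in the reactant, and H5 and H8 are one from each set.

Where do they go? The imine carbon C9 and the imine nitrogen N3 are joined by a double bond. C9 carries the phenyl ring and one hydrogen. N3 carries the oxazole ring, a ring of five atoms, through the ring carbon that lies between the ring nitrogen and the ring oxygen. H5 goes to C9 and H8 goes to N3: the hydrogen from boron ends on carbon, the hydrogen from nitrogen ends on nitrogen.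

What does the imine become? C9-N3 drops to a single bond. C9 then holds two hydrogens and N3 holds one, in the secondary amine `c1ccc(CNc2ncco2)cc1`. The phenyl and oxazole rings stay as they are drawn.

What remains of the other molecule? B5 and N8 each hold two hydrogens, and neither bears a formal charge in `BN`.

How many steps does this take? One: every bond change named here belongs to the same step, with one saddle point between the two ends.

Each number in a solvent rests on single points at the gas-phase geometries, in electronic energy at B3LYP-D3(BJ)/def2-SVP, and is set against the gas phase; the barrier is counted from the complex of the two partners; up to 0.5 kcal/mol counts as about the same. The calculation finds a barrier of 15.4 kcal/mol in the gas phase.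

For acetonitrile, the conductor-like model raises the barrier by 5.0 kcal/mol; SMD raises it by 6.2 kcal/mol. For toluene, the conductor-like model raises the barrier by 2.8 kcal/mol; SMD raises it by 3.3 kcal/mol. Acetonitrile leaves the barrier 2.2 kcal/mol above where toluene leaves it, both in the conductor-like model.

Which atoms does the step touch? The charges are IAO charges. The named atoms are B5 and N8 with their hydrogens H5 and H8, and C9 and N3 of the imine, and at them H8-N8 and B5-H5 break, H8-N3 and H5-C9 form, and C9-N3 drops to a single bond. At the transition state the named atoms bear 0.11 e less charge, signs aside, than at the reactant end of the path. Of every 100 steps computed alike whose named atoms bear over 0.10 e less charge, signs aside, at the transition state, acetonitrile in the conductor-like model lowers the barrier in 31, leaves it about the same in 36 and raises it in 33: this step is one of the 33 with the higher barrier; in SMD acetonitrile raises this step's barrier.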